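Let us start with the drawing on the board, `C[C:6]1=[CH:9]C[CH:7]=[CH:1]1.c1coc([CH:5]=[O:2])n1>>C[C:6]1=[CH:1][C@H:7]2C[C@@H:9]1[O:2][C@H:5]2c1ncco1`, and read off which group sits where. In the diene `C[C:6]1=[CH:9]C[CH:7]=[CH:1]1`, the five-membered ring has C6 carrying the methyl group, and C6 stands next to C9. C7 and C9 are the two ends of the diene, and both are joined to the ring methylene. Facing it we have the aldehyde `[O:2]=[CH:5]c1ncco1`, in which C5 carries O2 and the oxazol-2-yl ring. The second member, `[O:2]=[CH:5]C(F)F`, keeps the same diene and puts a difluoromethyl group in place of that ring. Two bonds form, C7-C5 and C9-O2. In the drawn product C6-C9 drops to a single bond, C7-C1 drops to a single bond, C1-C6 rises to a double bond, and C5-O2 drops to a single bond. The group we vary sits on C5, an atom that gains a bond.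

From the structures one would expect the difluoromethyl group to pull density from C5 by induction alone, with no conjugation to give up as C5 turns tetrahedral. The forecaster reasoned that the oxazol-2-yl ring would also pull density from C5, but that its conjugation would stabilize the starting aldehyde. Part of that stabilization should be lost as C5 rehybridizes, and that loss would be paid at the transition state. The forecaster concluded that the difluoromethyl member should have the lower barrier, and it guessed a gap of its own between the two.

Energies are given in electronic energy at ωB97M-V/def2-TZVP//B3LYP-D3(BJ)/def2-SVP in the gas phase and a barrier is counted from the separated molecules, unless something else is named. The blind forecast that the difluoromethyl member would have the lower barrier holds: the barrier in electronic energy above the separated molecules at ωB97M-V/def2-TZVP//B3LYP-D3(BJ)/def2-SVP in the gas phase for the difluoromethyl member, 13.0 kcal/mol, is lower than that for the oxazol-2-yl member, 16.4 kcal/mol. On the size of the separation, the blind forecast of 3.0 kcal/mol for the gap by which the difluoromethyl member would lie below the other, both barriers taken in electronic energy above the separated molecules at ωB97M-V/def2-TZVP//B3LYP-D3(BJ)/def2-SVP in the gas phase, came out 0.4 kcal/mol too small, which counts as a hit. Set side by side on the board, the barrier in electronic energy above the separated molecules at ωB97M-V/def2-TZVP//B3LYP-D3(BJ)/def2-SVP in the gas phase of the oxazol-2-yl member lies 3.4 kcal/mol above that of the difluoromethyl member.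

Now we turn to the two transition states, beginning at C5, the atom that carries the group. C7-C5 at the transition state of the difluoromethyl member, 1.96 Å, is shorter than that bond at the transition state of the oxazol-2-yl member, 2.02 Å. At the oxygen end, where C9 meets O2, C9-O2 at the transition state of the difluoromethyl member, 2.15 Å, is longer than that bond at the transition state of the oxazol-2-yl member, 1.98 Å. How far have the two members come? The bond orders are of Wiberg's kind, in the IAO basis, at B3LYP-D3(BJ)/def2-SVP. The two forming bonds have made 42% of their change in bond order on average at the transition state of the difluoromethyl member, and the two forming bonds have made 47% of their change in bond order on average at the transition state of the oxazol-2-yl member. Inside the fluorinated member, C7-C5 is further along than C9-O2 at the transition state of the difluoromethyl member. How evenly do the two forming bonds change? The synchronicity at the transition state of the oxazol-2-yl member, 0.92, is larger than that at the transition state of the difluoromethyl member, 0.77. As for where each saddle stands along its path, the transition state is central in both members.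

Where does each step end? The reaction energy in electronic energy between the separate, relaxed molecules of the two sides at ωB97M-V/def2-TZVP//B3LYP-D3(BJ)/def2-SVP in the gas phase for the difluoromethyl member, -19.8 kcal/mol, is lower than that for the oxazol-2-yl member, -13.9 kcal/mol. One further pair of barriers belongs on the board: the barrier in electronic energy above the separated molecules at B3LYP-D3(BJ)/def2-SVP in the gas phase for the oxazol-2-yl member, 13.6 kcal/mol, is higher than that for the difluoromethyl member, 8.7 kcal/mol.

Does the C7-C5 distance go along with the barrier in this pair?

In this pair the lower barrier in electronic energy above the separated molecules at ωB97M-V/def2-TZVP//B3LYP-D3(BJ)/def2-SVP in the gas phase goes with the shorter C7-C5 distance at the transition state.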